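`F/[CH:5]=[CH:3]/[CH:6]=[CH2:7].O=C[C:8](Br)=[CH2:1]`

The bonds to make are C7-C1 and C5-C8, and no bond has to break outright: `F/[CH:5]=[CH:3]/[CH:6]=[CH2:7].O=C[C:8](Br)=[CH2:1]>>O=C[C@@:8]1(Br)[C@@H:5](F)[CH:3]=[CH:6][CH2:7][CH2:1]1`. The step drawn here, read from left to right, is a Diels-Alder reaction. The diene `[CH2:7]=[CH:6]/[CH:3]=[CH:5]/F` is a butadiene with fluorine on the end carbon C5, and its other end, C7, is a plain methylene. The dienophile `[CH2:1]=[C:8](Br)C=O` is an alkene whose carbon C8 bears bromine and a formyl group, and whose carbon C1 is a plain methylene. C7-C1 joins the two methylene ends, and C5-C8 joins the two substituted ends. C7-C6 drops to a single bond, as do C3-C5 and C1-C8. C6-C3 rises to a double bond. The product `O=C[C@:8]1(Br)[CH2:1][CH2:7][CH:6]=[CH:3][C@@H:5]1F` is a new six-membered carbon ring: C8 now holds bromine and formyl between its ring neighbours C5 and C1, and C5 holds fluorine and hydrogen. At the transition state the reacting atoms form a ring of six atoms, endo with formyl as the reference group, and the carbonyl group on C8 is s-cis. In this class two molecules meet at the saddle point; level, geometries and harmonic frequencies: B3LYP-D3(BJ)/def2-SVP, gas phase; both barriers count from the separated molecules. No vibration is ever at rest; what all of them keep at absolute zero is the zero-point energy, and its change enters the barrier. This step's barrier: 7.1 kcal/mol in electronic energy, 8.9 kcal/mol with zero-point energy; the correction is +1.8 kcal/mol. Four in five of 3,922 counted steps of the class show a correction from +1.3 kcal/mol to +2.1 kcal/mol, median +1.7 kcal/mol; this step's correction lies inside that range. To estimate a further step of this class, add 1.7 kcal/mol to its electronic barrier and expect to be within 0.4 kcal/mol, as for at least four in five counted steps. For this step the sum is 8.8 kcal/mol, the computed barrier 8.9 kcal/mol: a gap of 0.1 kcal/mol, inside the margin. On the same geometries the more reliable ωB97M-V/def2-TZVP gives this step an electronic barrier of 15.2 kcal/mol.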